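The forecaster's first thought on seeing the structures went to the five-membered ring of the ketone. The reaction as drawn is `C[C@@H:1]1[CH:8]=[C:3](c2ncco2)[CH2:9][C:7]1=[O:5]>>C/[CH:1]=[CH:8]/[C:3](c1ncco1)=[CH2:9].[C-:7]#[O+:5]`. As drawn, from left to right, this step is a cheletropic loss of carbon monoxide from a cyclic ketone to a diene. The ring runs from C7, which carries O5, through C1, C8, C3 and C9 and back to C7. C1 bears the methyl group, and C3 bears the oxazolyl ring. Across the arrow, C1-C7 and C9-C7 break, C8-C3 drops to a single bond, and C1-C8 and C3-C9 rise to double bonds. C7 leaves with O5 as carbon monoxide, and the remaining four ring carbons open into a diene.

The forecaster reasoned that the cost of the step would lie in two carbon-carbon single bonds, which would have to be largely broken before the conjugation of the diene and the triple bond of carbon monoxide pay back. It reasoned that the oxazolyl ring would conjugate with the emerging diene and pull the barrier down somewhat. The forecaster argued that the methyl group on C1 would make C1-C7 the more substituted and weaker bond, and it reasoned that partial radical or cationic character at C1 would be tolerated there. It expected C1-C7 to be the longer of the two at the saddle point, with both bonds stretched past a normal single bond. The forecaster concluded that the transition state should sit near the middle of the path.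

The calculation comes next, with the geometry first. In the calculation, the path has a single stage, with a single imaginary frequency of 489i cm-1. The path takes the bond on the methyl-bearing side from C1-C7 at 1.54 Å at the reactant end of the path to C1-C7 at 2.30 Å at the transition state. The forecast of 2.30 Å for C1-C7 was exactly right, which counts as a hit. At the methylene end, the path runs from C9-C7 at 1.53 Å at the reactant end of the path to C9-C7 at 1.96 Å at the transition state. For this distance, the forecast of 2.15 Å for C9-C7 was 0.19 Å too long. Set side by side, C9-C7 at the transition state, 1.96 Å, is shorter than C1-C7, 2.30 Å. Of the stretching of the two breaking bonds in the imaginary mode, C9-C7 makes up 77%.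

Energy is the next question. For the energies of the step, barriers are counted from the reactant at its lowest located minimum; unless something else is named they are given in electronic energy, in the gas phase, at ωB97M-V/def2-TZVP//B3LYP-D3(BJ)/def2-SVP. The balance of the whole step comes out as a reaction energy of 25.9 kcal/mol in electronic energy between the separate, relaxed molecules of the two sides at ωB97M-V/def2-TZVP//B3LYP-D3(BJ)/def2-SVP in the gas phase. With the saddle point and the minima on both sides kept as optimised at B3LYP-D3(BJ)/def2-SVP, the barrier in electronic energy above the reactant at its lowest located minimum in the gas phase comes to 51.4 kcal/mol at B3LYP-D3(BJ)/def2-SVP, 49.6 kcal/mol at B3LYP-D3(BJ)/6-31G(d), 51.9 kcal/mol at M06-2X/6-311+G(d,p), 56.0 kcal/mol at ωB97X-D/def2-TZVP and 54.3 kcal/mol at ωB97M-V/def2-TZVP. Concerning the height of the climb, the blind forecast of 43.0 kcal/mol for the barrier in electronic energy above the reactant at its lowest located minimum at ωB97M-V/def2-TZVP//B3LYP-D3(BJ)/def2-SVP in the gas phase was 11.3 kcal/mol too low.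

The electronic picture remains to be read. For this purpose, by bond order is meant the Wiberg bond order in the IAO basis, by charge the IAO charge, at B3LYP-D3(BJ)/def2-SVP. The two bonds to the departing carbon stand at a C1-C7 bond order of 0.31 at the transition state and a C9-C7 bond order of 0.50. Within the carbon chain, the optimised structure has a C1-C8 bond order of 1.48, a C8-C3 bond order of 1.34 and a C3-C9 bond order of 1.31. The departing unit itself shows a C7-O5 bond order of 2.24. On its carbon, the calculation has a charge of 0.39 e on C7 at the reactant end of the path, and then a charge of 0.20 e on C7 at the transition state. C1-C7 has made 68% of its change in bond order, and C9-C7 has made 48% of its change in bond order. On average the two breaking bonds stand at 58% of their change in bond order. As to the position along the path, the blind forecast that the transition state would be central holds: the transition state is central.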